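Let us put the step on the board: `[CH:3]#[N+:2][CH2-:8].CCO[CH:5]=[C:1](C)C>>CCO[C@@H:5]1[CH:3]=[N:2][CH2:8][C:1]1(C)C`. On the alkene, C5 carries an ethoxy group and one hydrogen, and C1 carries two methyl groups. On the other partner, C3 carries one hydrogen and C8 two hydrogens, with N2 between them bearing the positive formal charge and C8 the negative one.

As drawn, from left to right, this step is a 1,3-dipolar cycloaddition of a nitrile ylide to an alkene.

Two bonds form, C3-C5 and C8-C1, while C5-C1 drops to a single bond and C3-N2 drops from a triple to a double bond. The atoms C5, C3, N2, C8 and C1 close a five-membered ring, with the ethoxy group on C5 and both methyl groups on C1.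

We have one saddle point for this step, and it is optimised, along with the minima on both sides, at B3LYP-D3(BJ)/def2-SVP. Every other level we take up here is a single point on those structures. How high is the barrier at the level of the geometry? What does each of the other levels give? And how far does each value stand from the reference?

Unless something else is named, an energy here is an electronic energy at B3LYP-D3(BJ)/def2-SVP in the gas phase and a barrier is counted from the separated molecules. Our list begins with a barrier of 9.0 kcal/mol above the separated molecules, in electronic energy at B3LYP-D3(BJ)/def2-SVP in the gas phase.

The first single point on the board brings a barrier of 16.7 kcal/mol above the separated molecules, in electronic energy at B3LYP/def2-SVP//B3LYP-D3(BJ)/def2-SVP in the gas phase. Then we write up a barrier of 8.3 kcal/mol above the separated molecules, in electronic energy at PBE0-D3(BJ)/def2-SVP//B3LYP-D3(BJ)/def2-SVP in the gas phase. Its partner in the other basis set is a barrier of 9.7 kcal/mol above the separated molecules, in electronic energy at PBE0-D3(BJ)/def2-TZVP//B3LYP-D3(BJ)/def2-SVP in the gas phase. Staying with that basis set, the calculation gives a barrier of 12.2 kcal/mol above the separated molecules, in electronic energy at ωB97M-V/def2-TZVP//B3LYP-D3(BJ)/def2-SVP in the gas phase. Last on the list stands a barrier of 13.6 kcal/mol above the separated molecules, in electronic energy at ωB97X-D/def2-TZVP//B3LYP-D3(BJ)/def2-SVP in the gas phase.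

Now the reaction energies, in the same order. We start with a reaction energy of -64.5 kcal/mol between the separate, relaxed molecules of the two sides, in electronic energy at B3LYP-D3(BJ)/def2-SVP in the gas phase. Under it we put a reaction energy of -56.8 kcal/mol between the separate, relaxed molecules of the two sides, in electronic energy at B3LYP/def2-SVP//B3LYP-D3(BJ)/def2-SVP in the gas phase. The third line holds a reaction energy of -74.0 kcal/mol between the separate, relaxed molecules of the two sides, in electronic energy at PBE0-D3(BJ)/def2-SVP//B3LYP-D3(BJ)/def2-SVP in the gas phase. Beneath that comes a reaction energy of -71.1 kcal/mol between the separate, relaxed molecules of the two sides, in electronic energy at PBE0-D3(BJ)/def2-TZVP//B3LYP-D3(BJ)/def2-SVP in the gas phase. The next line carries a reaction energy of -72.4 kcal/mol between the separate, relaxed molecules of the two sides, in electronic energy at ωB97M-V/def2-TZVP//B3LYP-D3(BJ)/def2-SVP in the gas phase. We close this column with a reaction energy of -70.0 kcal/mol between the separate, relaxed molecules of the two sides, in electronic energy at ωB97X-D/def2-TZVP//B3LYP-D3(BJ)/def2-SVP in the gas phase.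

Back to the barriers, where we now set each single point against the reference, line by line. On the first line, with B3LYP-D3(BJ)/def2-SVP as the reference, B3LYP/def2-SVP//B3LYP-D3(BJ)/def2-SVP gives a barrier, counted from the separated molecules, that is 7.7 kcal/mol higher, in electronic energy in the gas phase. On the second line, with B3LYP-D3(BJ)/def2-SVP as the reference, PBE0-D3(BJ)/def2-SVP//B3LYP-D3(BJ)/def2-SVP moves the barrier, counted from the separated molecules, by no more than 0.7 kcal/mol, in electronic energy in the gas phase: the two values count as about the same. On the third line, with B3LYP-D3(BJ)/def2-SVP as the reference, PBE0-D3(BJ)/def2-TZVP//B3LYP-D3(BJ)/def2-SVP moves the barrier, counted from the separated molecules, by no more than 0.7 kcal/mol, in electronic energy in the gas phase: the two values count as about the same. On the fourth line, with B3LYP-D3(BJ)/def2-SVP as the reference, ωB97M-V/def2-TZVP//B3LYP-D3(BJ)/def2-SVP gives a barrier, counted from the separated molecules, that is 3.2 kcal/mol higher, in electronic energy in the gas phase. And on the fifth line, with B3LYP-D3(BJ)/def2-SVP as the reference, ωB97X-D/def2-TZVP//B3LYP-D3(BJ)/def2-SVP gives a barrier, counted from the separated molecules, that is 4.6 kcal/mol higher, in electronic energy in the gas phase.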